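`C1CCN(CC[N:2]1CC(C)(C)S)CC(S)(C)C.[CH2:6](C=C)[Br:4]`

Bonds N2-C6 and C6-Br4 are the ones to watch in `C1CCN(CC[N:2]1CC(C)(C)S)CC(S)(C)C.[CH2:6](C=C)[Br:4]>>C=C[CH2:6][N@@+:2]1(CC(C)(C)S)CCCN(CC(C)(C)S)CC1.[Br-:4]`. N2-C6 forms, and C6-Br4 breaks. The substrate is a seven-membered ring with two nitrogens, each bearing the same sulfur-carrying side chain. In the product N2 carries four carbon substituents and a formal positive charge, and bromine leaves as bromide. The drawing shows a halide displacement at carbon by a tertiary amine.

What, then, is the barrier of this step? In which kind of energy is it quoted, and from what is it counted? Does the number stay the same when either choice changes?

Any number needs its convention: barriers start from the separated molecules, in gas-phase electronic energy, save where noted. Energies and structures come from a neural network potential named OrbMol v2. For this saddle point the calculation finds a 25.1 kcal/mol barrier above the isolated molecules, in electronic energy. The barrier comes from one starting conformer.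

What does the step look like in free energy, and how are its soft vibrations treated? Low modes after Grimme means that each vibration's entropy lies between that of a harmonic oscillator and that of a free rotor, the softer vibration standing closer to the rotor, while zero-point energy and enthalpy stay harmonic. With that treatment, free energy (Grimme's treatment of low modes, 1 atm and 298 K) instead of electronic energy lifts the barrier from the separated molecules by 16.2 kcal/mol. The step then carries a 41.3 kcal/mol barrier above the isolated molecules, in free energy.

One more question concerns the reference. Can the count begin at the minimum where the substrate and the allyl bromide lie as one pair? Yes: counting from the two partners' complex instead of the separate molecules adds 5.2 kcal/mol to the electronic barrier. The figure there is a 30.3 kcal/mol barrier above the partners' complex, in electronic energy. Its free-energy counterpart is a 33.6 kcal/mol barrier above the complex of the two partners, in free energy. The potential was trained to match ωB97M-V/def2-TZVPD.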